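`C([O:5][C@@H:3]1[CH2:6][CH2:7][C@H:8]([CH2:4]C)[CH2:1][CH2:2]1)(C1=C(NC(=O)N[C@H]1c1ccc(cc1)[N+](=O)[O-])C)=O`

The molecule joins a cyclohexane ring to a dihydropyrimidinone ring through an ester, with O5 bonded to C3 of the cyclohexane, and a nitrophenyl group sits on the dihydropyrimidinone ring. An ethyl group is attached through C4 to C8 of the cyclohexane.

`C([O:5][C@@H:3]1[CH2:6][CH2:7][C@H:8]([CH2:4]C)[CH2:1][CH2:2]1)(C1=C(NC(=O)N[C@H]1c1ccc(cc1)[N+](=O)[O-])C)=O`

The moving part is the cyclohexane ring itself: the chain C8-C7-C6-C3-C2-C1 runs round it, and C1 is bonded back to C8. The step is a cyclohexane ring leaving its chair. From the chair the ring passes to a twist-boat. Both geometries and energies are those of OrbMol v2, a neural network potential.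

The forecaster saw C3 and C8 opposite each other across the ring, with one group axial and one equatorial, and judged the start a fairly comfortable chair. The ethyl group had room, and the ester oxygen O5, being small with its acyl part pointing away from the ring, seemed to carry only a mild penalty from its two syn-axial hydrogens. The dihydropyrimidinone ring and the nitrophenyl group lay far out beyond the ester, and the forecaster took them to follow along and contribute almost nothing. The crest was therefore pictured as that of plain cyclohexane, a half-chair-like point where several ring torsions are forced towards eclipsing. Easing of the strain at O5 on the way up was thought to help a little, while the ethyl group's swing into a less ideal position took back part of that gain, which put the crest just under the parent value. The twist-boat was given the usual torsional and flagpole-type strain of the bare ring. Losing the penalty at O5 took something off this, the ethyl group's lost position added a little back, and the forecast for the end landed just under the bare-ring figure.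

In the chair, C4 on C8 is equatorial and O5 on C3 is axial. The path starts from this chair, which need not be the lower one. Barriers count from the starting form, in gas-phase electronic energy, save where noted. The step crosses a 10.7 kcal/mol barrier in electronic energy and a free energy barrier of 11.1 kcal/mol at 298 K (low modes treated after Grimme). The path started from one starting conformer. The forecast of 10.2 kcal/mol for the barrier in electronic energy came out 0.5 kcal/mol too low.

The step ends 5.5 kcal/mol above its start in electronic energy. The free energy of the step at 298 K comes to 5.6 kcal/mol. The guess for end minus start in electronic energy, 5.0 kcal/mol, ended up 0.5 kcal/mol too low. The profile also holds a return barrier of 5.2 kcal/mol in electronic energy. The potential imitates ωB97M-V in def2-TZVPD. The total pucker of the ring goes from 0.55 Å in the chair to 0.58 Å at the top of the barrier and to 0.78 Å in the twist-boat. This is the first leg of a ring inversion; the way on to the other chair was not computed.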